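`C=C[C:8]#[N+:7][O-:1].C[C:2](C(F)(F)F)=[O:5]>>C=C[C:8]1=[N:7][O:1][C@:2](C)(C(F)(F)F)[O:5]1`

`[CH:8]#[N+:7][O-:1].C[C:2](C(F)(F)F)=[O:5]>>C[C@@:2]1(C(F)(F)F)[O:1][N:7]=[CH:8][O:5]1`

Taken from left to right as drawn, each of the two reactions is a 1,3-dipolar cycloaddition of a nitrile oxide to a carbonyl group.

Both members share one partner on the left-hand side: a ketone whose carbonyl carbon C2 bears a methyl group and a trifluoromethyl group, and whose carbonyl oxygen is O5. Beside it stands the nitrile oxide, the chain C8, N7, O1, with a triple bond C8-N7, a formal positive charge on N7 and a formal negative charge on O1. The right-hand side of each reaction holds a single molecule, a ring of five atoms running C8, N7, O1, C2, O5 and back to C8. This ring has two bonds that the left-hand side lacks: C8-O5 forms and O1-C2 forms. O5-C2 drops to a single bond. C8-N7 is drawn as a double bond on the right-hand side, and the formal charges on N7 and O1 are gone. C2 is a stereocentre in the ring as drawn. The one group that is changed is the substituent on C8: a vinyl group in the vinyl member, a hydrogen atom in the hydrogen member. On both sides this group is attached directly to C8, an atom whose bonds change: on the nitrile oxide carbon at the left, and on the ring carbon between N7 and O5 at the right.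

In the solvent model no structure is relaxed again: reactants and products stand as optimised in the gas phase; which member has the lower, that is the more negative, reaction energy is said only for differences above 1.0 kcal/mol; either member's reaction energy is a difference between the separate, relaxed molecules of the two sides: right-hand side less left-hand side; the level B3LYP-D3(BJ)/def2-SVP and electronic energy are common to the four reaction energies.

The reaction energies in the gas phase are -37.0 kcal/mol (the vinyl member) and -34.8 kcal/mol (the hydrogen member); the difference comes to 2.2 kcal/mol, and the lower value belongs to the vinyl member.

In a conductor-like polarizable continuum model of acetonitrile the vinyl member shows a reaction energy of -34.4 kcal/mol, the hydrogen member one of -32.4 kcal/mol: a difference of 2.0 kcal/mol, and the vinyl member lies lower.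

On paper, the hydrogen member's reaction forwards and the vinyl member's backwards add up to an exchange, whose energy is the hydrogen member's reaction energy less the vinyl member's.

From the gas phase to the conductor-like model of acetonitrile, +2.6 kcal/mol is the shift of the vinyl member's reaction energy and +2.4 kcal/mol that of the hydrogen member's; that takes the difference from +2.2 kcal/mol to +2.0 kcal/mol: a change of 0.2 kcal/mol.

Within the class (42 counted pairs from 42 reactions), this change of medium shifts a reaction energy by 2.7 kcal/mol and the difference within a pair by 0.4 kcal/mol, median sizes; in eight pairs out of ten the difference changes by at most 0.7 kcal/mol; 40 pairs can be ranked in the gas phase, and in the conductor-like model of acetonitrile the ranking is unchanged in 37, reversed in none and lost, as too close, in 3; this pair was itself counted for the class.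

Looking ahead to the next pair of this class, estimate the difference in the conductor-like model of acetonitrile by the one in the gas phase; eight times out of ten the two lie within 0.7 kcal/mol; the lower member stays the lower in 37 of 40 pairs that can be ranked; a difference changes by 0.4 kcal/mol in the median, a reaction energy on its own shifts by 2.7 kcal/mol: at least twice as much; whether the continuum model is right in itself, these counts do not say.

For this pair the rule is off by 0.2 kcal/mol, a miss within the 0.7 kcal/mol that covers eight pairs in ten; in the gas phase as in the conductor-like model of acetonitrile, the lower reaction energy belongs to the vinyl member.

How often such an estimate holds was counted on some computed cases of the class; for further cases it may hold less often.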